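The bonds to be made and broken carry their atom labels in the drawn reaction, `C[CH:8]=[CH2:2].CN[CH2:1][NH2:6]>>[H]/[N:6]=[CH:1]\NC.C[CH2:8][CH3:2]`. The class of this step gathers steps that start from two molecules, drawn from a public data set and recomputed at one level, in each of which, as here, two carbon-hydrogen bonds form, a carbon-hydrogen bond breaks, a hydrogen-nitrogen bond breaks, a carbon-nitrogen single bond becomes a double bond and a carbon-carbon double bond becomes a single bond. The class takes in which changing bonds share an atom and leaves out all else in a structure; in size the members go up to 10 non-hydrogen atoms.

Two new bonds to hydrogen have to be made here, C8-H1 and C2-H6, and two old ones have to be broken, H1-C1 and H6-N6. The molecule that gives up these hydrogens is the diamine `CN[CH2:1][NH2:6]`, in which one carbon, C1, carries two nitrogens. One of them belongs to the methylamino group and bears a methyl group and one hydrogen. The other is N6, the nitrogen of a primary amino group, which bears H6 and one further hydrogen. C1 itself bears H1 and one further hydrogen. The molecule that takes up the hydrogens is propene, `[CH2:2]=[CH:8]C`, with its double bond between C8 and C2. C8 bears the methyl group and one hydrogen, and C2 is the methylene end. C8-C2 drops to a single bond, and C1-N6 rises to a double bond. At the saddle point the reacting atoms form a ring of six atoms: C8, H1, C1, N6, H6 and C2. New in the products are the saturated chain of propane, `CCC`, and the amidine `[H]/[N:6]=[CH:1]\NC`, whose C1 bears one hydrogen, the methylamino group and the double bond to N6, while N6 bears one hydrogen.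

In this class two molecules meet at the saddle point; its barriers here are measured from the separated molecules, at B3LYP-D3(BJ)/def2-SVP, on that level's own geometries and harmonic frequencies, each gas ideal at 1 atm, 298.15 K. A free energy of activation holds more than the electronic barrier: the changes in zero-point energy and thermal enthalpy, and the entropy change times minus the temperature. In free energy the barrier of this step reads 44.0 kcal/mol, in electronic energy 36.0 kcal/mol: they differ by the correction, +8.0 kcal/mol. Two molecules become one unit at the saddle point, so free motion turns into vibration: the entropy term alone comes to +12.0 kcal/mol. In the 51 steps counted for this class the median correction is +8.4 kcal/mol, four in five from +7.5 kcal/mol to +9.2 kcal/mol; this step's correction lies inside that range. Adding 8.4 kcal/mol to the electronic barrier of each of these steps gave the one in free energy to within 0.9 kcal/mol in at least four cases in five: the margin to keep. The rule's answer for this step is 44.4 kcal/mol, the calculated barrier 44.0 kcal/mol; they part by 0.4 kcal/mol: inside the margin. This step's electronic barrier is better taken from ωB97M-V/def2-TZVP, which on the same geometries gives 46.6 kcal/mol.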